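What does this step do to its atoms, and what margin should I keep for a further step of its kind?

Take the drawing, and look at the groups on the reacting atoms: `COC(OC)[C@H:5]([CH:4]=[CH2:2])[O:6][C:7](C(Cl)(Cl)Cl)=[NH:3]>>COC(OC)/[CH:5]=[CH:4]/[CH2:2][NH:3][C:7](C(Cl)(Cl)Cl)=[O:6]`. As drawn, from left to right, this step is a [3,3]-sigmatropic rearrangement of an allylic imidate to an amide (the Overman type).

On the left, C5 is a stereocentre drawn with a defined configuration. It carries one hydrogen, the oxygen O6, a vinyl group made of C4 and C2, and a carbon bearing two methoxy groups, a dimethyl acetal carbon. C2 is the methylene end of the vinyl group. O6 links C5 to C7, and C7 carries a trichloromethyl group and a double bond to N3, a nitrogen with one hydrogen.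

On the right stands an amide. Its carbonyl carbon C7 carries the trichloromethyl group, and its nitrogen N3 carries one hydrogen. C2 is a methylene carbon between N3 and C4. At the far end of the chain, C5 carries one hydrogen and the acetal carbon, and it is no longer a stereocentre.

One bond is new on the product side, N3-C2, and one is gone, O6-C5. Around the oxygen and nitrogen, C7-O6 rises to a double bond and N3-C7 drops to a single bond. Along the carbon chain, C5-C4 rises to a double bond, drawn trans, and C4-C2 drops to a single bond.

The geometries come from B3LYP-D3(BJ)/def2-SVP and stay the same at both levels; a reaction energy is the difference between the reactant and the product, each at its lowest located minimum; the comparison is of electronic energies in the gas phase. The reaction energy of this step is -18.4 kcal/mol at B3LYP-D3(BJ)/def2-SVP, -16.9 kcal/mol at ωB97M-V/def2-TZVP, a shift of +1.5 kcal/mol. Within the class, over 279 counted steps, shifts run from +0.6 kcal/mol to +4.7 kcal/mol in eight cases of ten, with a median of +2.6 kcal/mol; this step is among those counted and lies inside that span. Given a further step of the class, add 2.6 kcal/mol to the value at B3LYP-D3(BJ)/def2-SVP, and the result estimates that step's reaction energy at ωB97M-V/def2-TZVP, usually to within 2.1 kcal/mol, that span's farthest reach from its median; such a margin covers the move from one level to the other and says nothing of the error left at the second. Worked on this step, -18.4 kcal/mol plus 2.6 kcal/mol makes -15.8 kcal/mol; the value computed at ωB97M-V/def2-TZVP is -16.9 kcal/mol; the difference, 1.1 kcal/mol, is inside the margin.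

How often such an estimate holds was counted on some computed cases of the class; for further cases it may hold less often.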